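How do I read this step from its drawing, atom by atom, and what margin do I keep on a number for a further step of this kind?

Start with the groups on the reacting atoms, as the drawing has them: `C[C@@:8]1(c2cccc([N+](=O)[O-])c2)[CH2:7][C:1](=O)[O:9]1>>C[C:8](c1cccc([N+](=O)[O-])c1)=[CH2:7].O=[C:1]=[O:9]`. The step drawn here, read from left to right, is a loss of carbon dioxide from a beta-lactone ([2+2] cycloreversion to an alkene).

C8 carries a methyl group and a phenyl ring with a nitro group meta to the point of attachment. C7, next to it, is a methylene carbon with two hydrogens and no other substituent. C1 is the carbonyl carbon of the lactone, doubly bonded to its oxygen outside the ring, and O9 is the ring oxygen, joined to C1 and to C8. The lactone ring is four-membered.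

On the product side stand two separate molecules. One is the alkene `[CH2:7]=[C:8](C)c1cccc([N+](=O)[O-])c1`, which holds C7 and C8, with the methyl group and the nitrophenyl ring on C8 and C7 as its terminal methylene end. The other is carbon dioxide, `O=[C:1]=[O:9]`, which holds C1, O9 and the carbonyl oxygen.

Now take the bonds. C7-C1 breaks, and C8-O9 breaks. C7-C8 rises to a double bond. O9-C1 rises to a double bond. No pair of atoms that stands apart in the lactone is bonded in the products. C8, a stereocentre as drawn in the lactone, carries no stereo mark in the alkene.

A reaction energy is the difference between the separate, relaxed molecules of the two sides; one set of geometries, optimised at B3LYP-D3(BJ)/def2-SVP, serves both levels; the energies are electronic, in the gas phase.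

At B3LYP-D3(BJ)/def2-SVP this step's reaction energy is -9.2 kcal/mol; at ωB97M-V/def2-TZVP it is -7.6 kcal/mol; the shift is +1.6 kcal/mol.

Within the class, over 172 counted steps, the median shift is +1.2 kcal/mol, with eight of ten between +0.3 kcal/mol and +1.7 kcal/mol; this step, one of those counted, lies inside that span.

As to a further step of the class, its reaction energy at B3LYP-D3(BJ)/def2-SVP plus 1.2 kcal/mol stands for the one at ωB97M-V/def2-TZVP, usually to within 0.9 kcal/mol, as far as that span reaches from the median; it is the shift's spread that the margin measures: how near either level comes to the true value is another matter.

For this step the rule yields -9.2 kcal/mol plus 1.2 kcal/mol, that is -8.0 kcal/mol; the calculation at ωB97M-V/def2-TZVP has -7.6 kcal/mol, 0.4 kcal/mol away, inside the margin.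

How often such an estimate holds was counted on some computed cases of the class; for further cases it may hold less often.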